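Note to self on this one. The forecaster saw the structures, the bonds that change, the level, the medium and what was asked, and it saw no number of the calculation. Barrier and lengths had to come from the drawing alone.

The step as drawn: `[CH:9]1=[C:7]([O:3][CH2:1][CH:6]=[CH2:2])[C@H]([C@@H](N(C(=O)Cn2ccnc2)[C@@H]1c1ccccc1)c1ccccc1)C>>[C@H]1(c2ccccc2)[C@H](C)[C:7](=[O:3])[C@@H:9]([C@@H](c2ccccc2)N1C(=O)Cn1cncc1)[CH2:2][CH:6]=[CH2:1]`. The change drawn is a Claisen shift of an allyl enol ether.

Reading the drawing. The ring of the reactant has six members, one of them nitrogen. Phenyl groups sit on both ring carbons next to that nitrogen, and the nitrogen carries an acyl arm ending in imidazole. In the reactant, O3 links C7 to C1, C7 and C9 share a double bond, and C1, C6 and C2 make up the allyl group. A methyl group sits on the ring carbon beside C7. C2-C9 forms and C1-O3 breaks. C7-C9 becomes single, O3-C7 rises to a double bond, C6-C1 becomes a double bond, and C2-C6 falls to a single bond. In the product, C7 is a ketone carbon and the allyl group hangs on C9 through C2.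

The forecaster reasoned from the barrier of the unsubstituted parent rearrangement. It expected substitution at C7 to pull this system slightly under the parent. It thought the new bond would form at a hindered ring carbon, and it judged that this cost should offset some of the gain. The forecaster reasoned that the strong carbonyl would make the step give off energy, so the transition state should come early, with bond breaking running ahead of bond making. It expected C1-O3 to be strongly stretched at the transition state. The forecaster thought the surroundings of C9 would push C2-C9 a little past its length in the parent.

Now the calculation. Behind the energies and structures stands the neural network potential OrbMol v2. Gas-phase electronic energy is meant, counted from the minimum on the reactant side, except where stated.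

For the height of the step, the computation finds a barrier of 33.3 kcal/mol. The blind guess of 29.0 kcal/mol for the barrier was 4.3 kcal/mol too low. Next comes a -14.9 kcal/mol reaction energy from start to end of the path. A single initial conformer lies behind the barrier.

Now the bonds at the transition state. The bond orders are Wiberg's, from GFN2-xTB. The enol ether part shows a bond order of 1.43 for C7-C9 in the transition structure and a bond order of 1.38 for O3-C7. The allyl part shows a bond order of 1.38 for C6-C1 and a bond order of 1.54 for C2-C6. The two bonds that form and break show a bond order of 0.34 for C2-C9 and a bond order of 0.44 for C1-O3.

Then the lengths. Take the new carbon-carbon bond: the product has a C2-C9 length of 1.54 Å at the end of the path, and the saddle point has a C2-C9 separation of 2.23 Å at the transition state. The forecast of 2.30 Å for C2-C9 turned out 0.07 Å too long. Over on the carbon-oxygen bond, the reactant has a C1-O3 length of 1.43 Å at the path's start, and the saddle point has C1-O3 at 1.91 Å at the saddle point. The guess of 1.97 Å for C1-O3 came out 0.06 Å too long. The potential approximates ωB97M-V in def2-TZVPD. To agree with DFT on steps of this kind, the energy of the saddle point was lowered by three tenths of a kcal/mol.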